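Notes for later: one saddle point, several levels. On `C[c:11]1[n:7][cH:1][cH:5][n:8][n:10]1`, the reacting carbon C11 carries the methyl group and stands between N7 and N10. The other reacting ring carbon, C5, carries a hydrogen and has C1 and N8 as neighbours. On `[CH2:9]=[CH:3]CCC`, C3 carries the propyl chain and C9 is the methylene end of the double bond. Two bonds form, C11-C3 and C5-C9, so the chain-bearing carbon joins the methyl-bearing carbon and the methylene end joins C5. C3-C9 drops to a single bond. In the ring, C11-N10, N8-C5, C11-N7 and C1-C5 each drop to a single bond, while N10-N8 and N7-C1 each rise to a double bond. The drawn product `CCC[C@H:3]1[CH2:9][C@H:5]2[CH:1]=[N:7][C@:11]1(C)[N:10]=[N:8]2` keeps all six atoms of the starting ring, and a two-carbon bridge of C3 and C9 links C11 and C5.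

The geometries come from B3LYP-D3(BJ)/def2-SVP in gas phase: the saddle point and the minima on both sides were optimised there, and every other level is a single point on those geometries. How high is the saddle point, what is the reaction energy, and how far do these two numbers differ from level to level? Unless something else is named, an energy here is an electronic energy at B3LYP-D3(BJ)/def2-SVP in the gas phase, and a barrier is counted from the separated molecules. The saddle point comes out with a 16.8 kcal/mol barrier in electronic energy above the separated molecules at B3LYP-D3(BJ)/def2-SVP in the gas phase. For the whole step the calculation has a reaction energy of -14.4 kcal/mol in electronic energy between the separate, relaxed molecules of the two sides at B3LYP-D3(BJ)/def2-SVP in the gas phase.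

Now the single points, one name after another. What does B3LYP/6-31G(d) make of the saddle point? The answer is a 26.0 kcal/mol barrier in electronic energy above the separated molecules at B3LYP/6-31G(d)//B3LYP-D3(BJ)/def2-SVP in the gas phase. The whole step comes with a reaction energy of -6.2 kcal/mol in electronic energy between the separate, relaxed molecules of the two sides at B3LYP/6-31G(d)//B3LYP-D3(BJ)/def2-SVP in the gas phase. Set against B3LYP-D3(BJ)/def2-SVP, B3LYP/6-31G(d)//B3LYP-D3(BJ)/def2-SVP raises the barrier, counted from the separated molecules, by 9.2 kcal/mol, both in electronic energy in the gas phase.

The basis set changes next: how does B3LYP/def2-SVP come out? The saddle point has a 26.7 kcal/mol barrier in electronic energy above the separated molecules at B3LYP/def2-SVP//B3LYP-D3(BJ)/def2-SVP in the gas phase. The step carries a reaction energy of -5.0 kcal/mol in electronic energy between the separate, relaxed molecules of the two sides at B3LYP/def2-SVP//B3LYP-D3(BJ)/def2-SVP in the gas phase. Set against B3LYP-D3(BJ)/def2-SVP, B3LYP/def2-SVP//B3LYP-D3(BJ)/def2-SVP raises the barrier, counted from the separated molecules, by 9.9 kcal/mol, both in electronic energy in the gas phase.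

Then another functional in two basis sets, with M06-2X/6-311+G(d,p) taken up first. Its single point yields a 17.5 kcal/mol barrier in electronic energy above the separated molecules at M06-2X/6-311+G(d,p)//B3LYP-D3(BJ)/def2-SVP in the gas phase. For the step there is a reaction energy of -18.6 kcal/mol in electronic energy between the separate, relaxed molecules of the two sides at M06-2X/6-311+G(d,p)//B3LYP-D3(BJ)/def2-SVP in the gas phase. Set against B3LYP-D3(BJ)/def2-SVP, M06-2X/6-311+G(d,p)//B3LYP-D3(BJ)/def2-SVP moves the barrier, counted from the separated molecules, by 0.7 kcal/mol, which counts as about the same, both in electronic energy in the gas phase.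

And M06-2X/def2-TZVP, the other basis set? Here the saddle point has a 19.9 kcal/mol barrier in electronic energy above the separated molecules at M06-2X/def2-TZVP//B3LYP-D3(BJ)/def2-SVP in the gas phase. The step comes with a reaction energy of -15.7 kcal/mol in electronic energy between the separate, relaxed molecules of the two sides at M06-2X/def2-TZVP//B3LYP-D3(BJ)/def2-SVP in the gas phase. Set against B3LYP-D3(BJ)/def2-SVP, M06-2X/def2-TZVP//B3LYP-D3(BJ)/def2-SVP raises the barrier, counted from the separated molecules, by 3.1 kcal/mol, both in electronic energy in the gas phase.

Last comes ωB97X-D/6-311+G(d,p): what are its two numbers? The saddle point has a 20.3 kcal/mol barrier in electronic energy above the separated molecules at ωB97X-D/6-311+G(d,p)//B3LYP-D3(BJ)/def2-SVP in the gas phase. The step carries a reaction energy of -18.3 kcal/mol in electronic energy between the separate, relaxed molecules of the two sides at ωB97X-D/6-311+G(d,p)//B3LYP-D3(BJ)/def2-SVP in the gas phase. Set against B3LYP-D3(BJ)/def2-SVP, ωB97X-D/6-311+G(d,p)//B3LYP-D3(BJ)/def2-SVP raises the barrier, counted from the separated molecules, by 3.5 kcal/mol, both in electronic energy in the gas phase.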